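How far along its path does the saddle point of this step lie, and where does that put it among steps of its own kind?

Start with the bonds to be made and broken in `[CH2:7]=[O+:9][O-:6].CC(=O)/[CH:8]=[CH:3]/Cl>>CC(=O)[C@H:8]1[O:6][O:9][CH2:7][C@@H:3]1Cl`: C7-C3 forms, O6-C8 forms, C7-O9 drops to a single bond, and C3-C8 drops to a single bond.

As drawn, from left to right, this step is a 1,3-dipolar cycloaddition of a carbonyl oxide to an alkene.

Take the partners one at a time. One partner, `[CH2:7]=[O+:9][O-:6]`, is a chain of three heavy atoms. C7 is a methylene end, double-bonded to O9. O9 carries the formal positive charge and is singly bonded to O6, which carries the formal negative charge.

The other partner, `CC(=O)/[CH:8]=[CH:3]/Cl`, has a double bond between C8 and C3, and each of these two carbons carries one hydrogen. C8 bears the acetyl group, whose carbonyl carbon is its direct neighbour. C3 bears the chlorine. As drawn, the acetyl group and the chlorine stand on opposite sides of that double bond.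

Now match the ends. The methylene carbon C7 bonds to C3, the carbon with the chlorine on it, and the terminal oxygen O6 bonds to C8, the carbon with the acetyl group on it. O9 stays bonded to both C7 and O6, and no bond breaks outright: every atom of both partners ends up in the one product, `CC(=O)[C@H:8]1[O:6][O:9][CH2:7][C@@H:3]1Cl`.

Read around the ring of that product and you pass C8, O6, O9, C7 and C3, five atoms, with the two oxygens next to each other. The formal charges on O9 and O6 are gone as drawn. C7 now stands between O9 and C3 and still carries its two hydrogens. C8 keeps the acetyl group and its hydrogen, C3 keeps the chlorine and its hydrogen, and these two neighbouring ring carbons are both drawn as stereocentres.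

The transition state of this step has the shape exo, with the acetyl carbonyl group s-cis to the C3-C8 double bond.

A bond's progress is the share made of its change in Wiberg bond order from end to end of the path; the energies, electronic, in the gas phase, at B3LYP-D3(BJ)/def2-SVP, count from the complex of the two partners.

The barrier comes to 1.8 kcal/mol, the reaction energy to -51.2 kcal/mol.

The saddle point has C7-C3 at 2.31 Å (bond order 0.26) and O6-C8 at 2.34 Å (bond order 0.20).

At the saddle point the two forming bonds have come 20% of their way on the mean; its class, 66 steps computed alike, has a median of 21%, with eight of ten from 17% to 27%: this step lies inside that span.

These steps split at their median reaction energy, -52.5 kcal/mol: the more downhill half has its saddle points at a median of 20%, the other half at 25%: in this class the bonds have come less far at the saddle points of the more downhill steps; this step is of the less downhill half.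

Beside two other classes computed alike, from the most downhill on, each with its median reaction energy and the median of how far the bonds have come at its saddle points: this step's class, 66 steps: -52.5 kcal/mol, 21%; a 1,3-dipolar cycloaddition of a diazo compound to an alkene, 675 steps: -23.3 kcal/mol, 34%; a selenoxide syn elimination, 73 steps: -6.7 kcal/mol, 46%.

Within 6 points of the median of this step's class: there lie eight of ten or more of its steps, and so much a next step of the class has to allow for; less far the more downhill that next step is. At the more reliable ωB97M-V/def2-TZVP the median reaction energy for the 1,3-dipolar cycloaddition of a diazo compound to an alkene would be about -31 kcal/mol in place of -23.3 kcal/mol.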